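An isopropyl group sits directly on the reacting carbon of each reactant, and that is what I read off the drawing before anything else: `CC(C)[CH:2]=[C:9]=O.CC(C)[CH:5]=[O:1]>>CC(C)[C@@H:2]1[C:9](=O)[O:1][C@H:5]1C(C)C`. In the ketene `CC(C)[CH:2]=[C:9]=O`, C2 carries its isopropyl group and one hydrogen, and it is double-bonded to C9. C9 carries no hydrogen at all: its two double bonds go to C2 and to the terminal oxygen. In the aldehyde `CC(C)[CH:5]=[O:1]`, C5 carries the other isopropyl group and one hydrogen, and it is double-bonded to O1.

Now the product, `CC(C)[C@@H:5]1[O:1][C:9](=O)[C@H:2]1C(C)C`. Every atom of both reactants is still there, and nothing leaves. The product has a four-membered ring of three carbons and one oxygen. Reading around it from C2, the atoms are C9, O1, C5 and back to C2. The two isopropyl groups therefore stand on neighbouring ring carbons, C2 and C5, and each of these carbons keeps its hydrogen. No hydrogen moves in this step. C9 keeps its terminal oxygen as a carbonyl, and O1 is now the ring oxygen joined to C9 and C5, so the ring holds an ester group. C2 and C5 are stereocentres in the product as drawn, and neither reactant has one.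

Bookkeeping for my later self: two bonds form, C2-C5 between the two carbons that bear the isopropyl groups, and C9-O1 between the ketene's central carbon and the aldehyde oxygen. C2-C9 drops to a single bond, and C5-O1 drops to a single bond. The carbonyl at C9 is drawn double on both sides of the arrow. C2 and C5 end up with four single bonds each.

Energies are electronic, at B3LYP-D3(BJ)/def2-SVP; the barrier is counted from the complex of the two partners; each number in a solvent rests on single points at the gas-phase geometries and is set against the gas phase; 0.5 kcal/mol or less counts as about the same. For this step the calculation gives a barrier of 23.1 kcal/mol in the gas phase. With the conductor-like model, acetonitrile lowers the barrier by 1.5 kcal/mol; toluene lowers it by 0.7 kcal/mol. With SMD, acetonitrile lowers the barrier by 1.6 kcal/mol; toluene lowers it by 0.7 kcal/mol. The conductor-like model and SMD lie within 0.5 kcal/mol of each other in the barrier, for each solvent. By charge is meant the IAO charge. The labelled atoms are the ketene carbons C2 and C9, the aldehyde carbon C5 and the aldehyde oxygen O1, and at them C2-C5 and C9-O1 form, and C2-C9 and C5-O1 each drop to a single bond. Signs aside, the labelled atoms bear about as much charge at the transition state as at the reactant end of the path. In every 100 steps computed alike whose labelled atoms bear about as much charge, signs aside, at the transition state, acetonitrile in the conductor-like model lowers the barrier in 51, raises it in 16 and leaves it about the same in 33: this step belongs to the 51 with the lower barrier; in SMD acetonitrile lowers this step's barrier.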